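In `CC(C)/[CH:6]=[S+:2]/[O-:7].C1CC1[C:4]#[CH:1]>>CC(C)[C@H:6]1[S:2][O:7][CH:1]=[C:4]1C1CC1` two bonds have to be made, C6-C4 and O7-C1. C6-S2 drops to a single bond and C4-C1 drops to a double bond, and no bond breaks outright. S2-O7 is drawn single on both sides of the arrow.

Take the sulfur partner, `CC(C)/[CH:6]=[S+:2]/[O-:7]`. C6 carries one hydrogen and an isopropyl group and is double-bonded to S2. S2 bears a formal positive charge and is tied to O7, which bears a formal negative charge. That makes a chain of three atoms, C6, S2 and O7, and its two ends, C6 and O7, are the atoms that pick up new partners.

The other partner, `[CH:1]#[C:4]C1CC1`, is a terminal alkyne. C1 carries the hydrogen, C4 carries the cyclopropyl group, and the two are joined by the triple bond. The cyclopropyl ring is a bystander: no bond in it changes.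

Now join the ends. C6 goes to C4, the carbon with the cyclopropyl group, and O7 goes to C1, the carbon with the hydrogen. The product, `CC(C)[C@H:6]1[S:2][O:7][CH:1]=[C:4]1C1CC1`, has a five-membered ring made of C6, S2, O7, C1 and C4. In that ring S2 sits between C6 and O7, C1 and C4 share the remaining double bond, and the formal charges are gone. C6 now holds four different groups, hydrogen, isopropyl, S2 and C4, so it is a stereocentre. C6-C4 and O7-C1 form in the same step, and at the transition state the reacting atoms form a ring of five atoms. The question left is how high that step stands.

Each number in a solvent rests on single points at the gas-phase geometries, in electronic energy at B3LYP-D3(BJ)/def2-SVP, and is set against the gas phase; the barrier is counted from the complex of the two partners; up to 0.5 kcal/mol counts as about the same. For this step the calculation gives a barrier of 20.0 kcal/mol in the gas phase. In acetonitrile the conductor-like model raises the barrier by 1.3 kcal/mol and SMD raises it by 1.3 kcal/mol. In toluene the conductor-like model raises the barrier by 0.7 kcal/mol and SMD raises it by 0.8 kcal/mol. In the conductor-like model the barrier comes out 0.6 kcal/mol higher in acetonitrile than in toluene. Charges are IAO charges. The labelled atoms are C6, S2 and O7 of the sulfur partner and C1 and C4 of the alkyne: C6-C4 and O7-C1 form at them, C6-S2 drops to a single bond, C4-C1 drops to a double bond, and S2-O7 joins two of them. At the transition state the labelled atoms bear 0.49 e less charge, signs aside, than at the reactant end of the path. Of every 100 steps computed alike whose labelled atoms bear over 0.10 e less charge, signs aside, at the transition state, acetonitrile in the conductor-like model lowers the barrier in 30, leaves it about the same in 35 and raises it in 35: this step is one of the 35 with the higher barrier; in SMD acetonitrile raises this step's barrier. The def2-SVP basis is too small for the bonds of oxidised sulfur. For steps of this kind the more reliable ωB97M-V/def2-TZVP puts the gas-phase barrier about 7 kcal/mol higher than B3LYP-D3(BJ)/def2-SVP does, which would make it about 27 kcal/mol for this step.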